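`C[CH:4]=[CH2:3].[H]/N=[CH:9]\[NH:6]N`

Two bonds have to be made and one broken in this case: C3-C9 forms, C4-N6 forms, and N6-C9 breaks. The partners are propene, `C[CH:4]=[CH2:3]`, and an amidine-type hydrazine derivative, `[H]/N=[CH:9]\[NH:6]N`. In the alkene, C3 is the terminal methylene carbon and C4 carries the methyl group. In the second partner, C9 is doubly bonded to an imine nitrogen and singly bonded to N6, which in turn carries an amino group. The product, `[H]/N=[CH:9]\[CH2:3][CH:4](C)[NH:6]N`, has the two alkene carbons inserted between C9 and N6; the C4-C3 bond drops to a single bond. As drawn, the whole change reads `C[CH:4]=[CH2:3].[H]/N=[CH:9]\[NH:6]N>>[H]/N=[CH:9]\[CH2:3][CH:4](C)[NH:6]N`. The reacting atoms C3, C4, N6 and C9 close a ring of four atoms at the transition state.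

The drawn structures leave several matters open. Where on the path does the transition state lie? How far has each of the three bonds come there? Does the path run through one stage or several? How high is the barrier?

Two conventions are needed to follow the path. On the descriptors, charges are IAO charges and bond orders are Wiberg bond orders in the IAO basis. On the energies, unless something else is named, an energy here is an electronic energy at B3LYP-D3(BJ)/def2-SVP in the gas phase, and a barrier is counted from the complex of the two partners.

The place to begin is the reactant end, where the items of interest are the distances from the alkene carbons to C9 and N6 and the state of the bond that joins those two atoms. In the calculation, 3% into the stretch of the path in which the bonds change, the electronic energy at B3LYP-D3(BJ)/def2-SVP in the gas phase stands at 26.5 kcal/mol above the complex of the two partners; C3-C9 is 2.59 Å long (bond order 0.02), C4-N6 is 2.33 Å long (0.05), N6-C9 is 1.42 Å long (1.05).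

The next thing to look at is the top of the profile, with the same three bonds in view. There, 42% into that stretch the energy stands at 62.3 kcal/mol; C3-C9 is 2.10 Å long (bond order 0.41), C4-N6 is 1.79 Å long (0.57), N6-C9 is 1.55 Å long (0.82). As to its location, the transition state lies at 42% of the stretch of the path in which the bonds change, and judged by how far the bond changes have come, the transition state is central. For the comparison of the new bond at nitrogen with the old one, the computed bond orders show that at the transition state, N6-C9 is less advanced than C4-N6. For each bond a midpoint of its change can also be given: C4-N6 is half changed at 39% of the stretch of the path in which the bonds change, C3-C9 is half changed at 47% of that stretch, and N6-C9 is half changed at 61% of that stretch. On the question of stages, the path has a single stage.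

The height of this point is the answer to the last question. The path's own profile yields a barrier of 62.3 kcal/mol in electronic energy above the complex of the two partners at B3LYP-D3(BJ)/def2-SVP in the gas phase. A single-point energy on the same geometries gives a barrier of 63.2 kcal/mol in electronic energy above the complex of the two partners at ωB97M-V/def2-TZVP//B3LYP-D3(BJ)/def2-SVP in the gas phase.

What remains is the product end, where the interest lies in the two new bonds and in what is left between N6 and C9. In the optimised path, 99% into the stretch of the path in which the bonds change, the electronic energy at B3LYP-D3(BJ)/def2-SVP in the gas phase stands at 10.4 kcal/mol above the complex of the two partners; C3-C9 is 1.55 Å long (bond order 0.98), C4-N6 is 1.46 Å long (0.99), N6-C9 is 2.17 Å long (0.14).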